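`COC(=O)[C:1]1=[C:2](C2OCCO2)[O:7][C:3](=[O:6])[C:9]1=[O:4]`

O7-C3 and C3-C9 have to break, and O7-C2 and C9-C1 have to rise to double bonds, in this reaction: `COC(=O)[C:1]1=[C:2](C2OCCO2)[O:7][C:3](=[O:6])[C:9]1=[O:4]>>COC(=O)[C:1]([C:2](C1OCCO1)=[O:7])=[C:9]=[O:4].[C-:3]#[O+:6]`.

The step drawn here, read from left to right, is a loss of carbon monoxide from a furan-2,3-dione to an alpha-oxoketene.

The reactant is a five-membered ring made of C1, C2, O7, C3 and C9, with O7 as its one ring oxygen. C3 is the lactone carbon: it carries O6 as a carbonyl oxygen and is bonded to O7 on one side and C9 on the other. C9 is the neighbouring ketone carbon and carries O4. C1 and C2 share the ring's carbon-carbon double bond. C1 bears the methyl ester group. C2 bears a second five-membered ring, a dioxolane, attached through the carbon that stands between its two oxygens.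

Once O7-C3 and C3-C9 are broken, C3 and O6 leave the ring as one unit. C3 now has O6 as its only partner, and C3-O6 rises to a triple bond, which gives carbon monoxide as the second product. The remaining atoms open into a chain. C1-C2 drops to a single bond. The organic product is `COC(=O)[C:1](=[C:9]=[O:4])[C:2](=[O:7])C1OCCO1`. Its new features are a ketone at C2, with O7 as the carbonyl oxygen, and a ketene unit in which C9 stands between C1 and O4, doubly bonded to each. C2 still bears the dioxolane ring, and C1 still bears the ester group, now alongside the new ketone and the ketene carbon.

The geometries come from B3LYP-D3(BJ)/def2-SVP; the barriers, electronic energies in the gas phase, count from the reactant at its lowest located minimum.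

Between B3LYP-D3(BJ)/def2-SVP and B3LYP-D3(BJ)/def2-TZVP this step's barrier moves by -3.0 kcal/mol: from 27.4 kcal/mol to 24.4 kcal/mol.

The 219 steps of its class computed alike show -3.4 kcal/mol in the median for that change, eight of ten between -4.3 kcal/mol and -2.9 kcal/mol: this step lies inside that span.

What to allow for on a next step of this class computed alike: 0.9 kcal/mol around the barrier at B3LYP-D3(BJ)/def2-SVP with the class's median added, as in eight of ten or more of these steps.

This step's own sum, 24.0 kcal/mol, misses its barrier at B3LYP-D3(BJ)/def2-TZVP by 0.4 kcal/mol: within the allowance.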